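The bonds that have to be made and broken all sit in one drawing: `Fc1ccccc1[C@H:8]1[CH:2]=[CH:5][CH2:3][N:1]=[N:7]1>>Fc1ccccc1/[CH:8]=[CH:2]\[CH:5]=[CH2:3].[N:1]#[N:7]`. As drawn, from left to right, this step is a retro-Diels-Alder loss of dinitrogen from a 3,6-dihydropyridazine to a diene.

Take the breaks as a chemist counting bonds on a scheme does. C8-N7 breaks and C3-N1 breaks: these are the two bonds that tie the nitrogen pair to the carbons. No bond forms between atoms that were apart in the reactant; every other change is a change of order between neighbours already joined. C8-C2 rises to a double bond. C5-C3 rises to a double bond. C2-C5 drops to a single bond. N1-N7 rises to a triple bond.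

Now the reactant itself. `Fc1ccccc1[C@H:8]1[CH:2]=[CH:5][CH2:3][N:1]=[N:7]1` is a six-membered ring of four carbons and two nitrogens. Going round it, the atoms run C8, C2, C5, C3, N1, N7, and back to C8. C2 and C5 carry the carbon-carbon double bond of the ring, and N1 and N7 carry its nitrogen-nitrogen double bond. The two nitrogens are adjacent, so each has one carbon neighbour in the ring: N7 is bonded to C8, and N1 is bonded to C3. Every one of the six ring bonds changes in this step.

Next, what each of these atoms bears. C8 carries one hydrogen and an ortho-fluorophenyl group, and it is the one stereocentre of the reactant. The fluorine stands on the aryl carbon next to the one bonded to C8. C3 is a plain methylene, with two hydrogens and no other group. C2 and C5 each carry one hydrogen. The two nitrogens carry nothing beyond their ring bonds. So the two breaking bonds differ as drawn: C8-N7 starts at a carbon bearing the aryl group, and C3-N1 starts at an unsubstituted methylene.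

On the right of the arrow stand two molecules. `[N:1]#[N:7]` is dinitrogen, built from N1 and N7. The diene `[CH2:3]=[CH:5]/[CH:2]=[CH:8]\c1ccccc1F` is the four-carbon chain C8, C2, C5, C3, with the fluorophenyl group still on C8 and a methylene end at C3. As drawn, the fluorophenyl group and C5 stand cis across the C8-C2 double bond. C8 has three neighbours in the diene, and its stereocentre is gone. The fluorophenyl ring is drawn the same on both sides.

A bond's progress is the share made of its change in Wiberg bond order from end to end of the path; the energies, electronic, in the gas phase, at B3LYP-D3(BJ)/def2-SVP, count from the minimum at the reactant end of the path. The barrier comes to 9.6 kcal/mol, the reaction energy to -34.1 kcal/mol. The saddle point has C8-N7 at 1.95 Å (bond order 0.52) and C3-N1 at 1.70 Å (bond order 0.69). 38%: so far, on the mean, the two breaking bonds have come at the saddle point; over 274 steps of the class, computed alike, the median is 38%, and the middle eight tenths run from 35% to 41%: this step lies inside that span. Of these steps the half with a reaction energy of -31.5 kcal/mol or under has its saddle points at a median of 38%, the other half at 39%: in this class the two halves do not part clearly; this step is of the more downhill half. Beside two other classes computed alike, from the most downhill on, each with its median reaction energy and the median of how far the bonds have come at its saddle points: this step's own class, 274 steps: -31.5 kcal/mol, 38%; 45 steps of the kind a 1,3-dipolar cycloaddition of an azimine to an alkene: -26.9 kcal/mol, 39%; 32 steps of the kind a [2+2] cycloreversion of a cyclobutanone to a ketene and an alkene: +22.7 kcal/mol, 52%.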